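`CC(C)/[CH:5]=[S+:3]/[O-:4].CC[C:1](C)=[CH2:6]`

One molecule has an isopropyl group and a hydrogen on C5, which is joined to S3, and S3 bears O4. The other has a methyl and an ethyl group on C1, and C6 is a methylene end joined to C1 by a double bond. The reaction as drawn is `CC(C)/[CH:5]=[S+:3]/[O-:4].CC[C:1](C)=[CH2:6]>>CC[C@@:1]1(C)[O:4][S:3][C@@H:5](C(C)C)[CH2:6]1`.

As drawn, from left to right, this step is a 1,3-dipolar cycloaddition of a sulfine (a thiocarbonyl oxide) to an alkene.

Which bonds change? Two bonds form, C5-C6 and O4-C1. C5-S3 drops to a single bond, and C6-C1 drops to a single bond. The product holds a ring of five atoms: C1, O4, S3, C5 and C6.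

What should the climb depend on? The forecaster reasoned that the carbon-sulfur pi bond of a sulfine was weak and that its sulfur was polarizable. It reasoned that the barrier toward a plain alkene should be lower than for many nitrogen-based dipoles. The forecaster expected the alkyl groups on C1 to make the alkene a better nucleophile and to add a cost at C1. It expected the isopropyl group on C5 to add a further cost.

What should the step release? The forecaster reasoned that new sigma bonds would replace a weak carbon-sulfur pi bond and the alkene pi bond. It expected the weak sulfur-oxygen single bond in the product to take back part of that gain. It concluded that the step should run strongly downhill.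

How high is the saddle point? Unless something else is named, an energy here is an electronic energy at ωB97M-V/def2-TZVP on geometries from B3LYP-D3(BJ)/def2-SVP in the gas phase, and a barrier is counted from the separated molecules. The calculation gives a barrier of 17.0 kcal/mol in electronic energy above the separated molecules at ωB97M-V/def2-TZVP//B3LYP-D3(BJ)/def2-SVP in the gas phase. On the height of this saddle point, the blind forecast of 17.0 kcal/mol for the barrier in electronic energy above the separated molecules at ωB97M-V/def2-TZVP//B3LYP-D3(BJ)/def2-SVP in the gas phase is exactly the calculated value and counts as a hit.

What happens to that figure as the kind of energy changes? Next along the ladder stands a barrier of 18.3 kcal/mol in electronic energy with zero-point energy above the separated molecules at ωB97M-V/def2-TZVP//B3LYP-D3(BJ)/def2-SVP in the gas phase. Then comes a barrier of 17.8 kcal/mol in enthalpy above the separated molecules at ωB97M-V/def2-TZVP//B3LYP-D3(BJ)/def2-SVP in the gas phase. The step after that brings a barrier of 31.1 kcal/mol in free energy (harmonic, 1 atm) above the separated molecules at ωB97M-V/def2-TZVP//B3LYP-D3(BJ)/def2-SVP in the gas phase. Treating the low modes apart brings a barrier of 31.8 kcal/mol in free energy (low modes after Grimme, 1 atm) above the separated molecules at ωB97M-V/def2-TZVP//B3LYP-D3(BJ)/def2-SVP in the gas phase.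

The standard state of a free energy for dissolved molecules is a fixed concentration, whereas a gas is referred to a fixed pressure. On the concentration scale, the calculation has a barrier of 29.2 kcal/mol in free energy (harmonic, 1 M) above the separated molecules at ωB97M-V/def2-TZVP//B3LYP-D3(BJ)/def2-SVP in the gas phase. Its counterpart is a barrier of 29.9 kcal/mol in free energy (low modes after Grimme, 1 M) above the separated molecules at ωB97M-V/def2-TZVP//B3LYP-D3(BJ)/def2-SVP in the gas phase.

What do other levels make of the same geometries? Keeping the structures of the saddle point and of the minima on both sides as B3LYP-D3(BJ)/def2-SVP gave them, the barrier in electronic energy above the separated molecules in the gas phase is 6.4 kcal/mol at B3LYP-D3(BJ)/def2-SVP, 11.2 kcal/mol at M06-2X/6-311+G(d,p), 6.5 kcal/mol at PBE0-D3(BJ)/def2-SVP, 14.1 kcal/mol at PBE0-D3(BJ)/def2-TZVP and 17.0 kcal/mol at ωB97M-V/def2-TZVP. Taken one at a time, set against B3LYP-D3(BJ)/def2-SVP, PBE0-D3(BJ)/def2-SVP//B3LYP-D3(BJ)/def2-SVP moves the barrier, counted from the separated molecules, by 0.1 kcal/mol, which counts as about the same, both in electronic energy in the gas phase. Next, set against B3LYP-D3(BJ)/def2-SVP, M06-2X/6-311+G(d,p)//B3LYP-D3(BJ)/def2-SVP raises the barrier, counted from the separated molecules, by 4.8 kcal/mol, both in electronic energy in the gas phase. Then, set against B3LYP-D3(BJ)/def2-SVP, PBE0-D3(BJ)/def2-TZVP//B3LYP-D3(BJ)/def2-SVP raises the barrier, counted from the separated molecules, by 7.7 kcal/mol, both in electronic energy in the gas phase.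

What does a surrounding medium do? Two pairs of continuum models answer this. In the first pair, going from the gas phase to a conductor-like polarizable continuum model of toluene at B3LYP-D3(BJ)/def2-SVP, in electronic energy, moves the barrier, counted from the separated molecules, by 1.0 kcal/mol, which counts as about the same, while going from the gas phase to the SMD (solvation model based on density) continuum model of toluene at B3LYP-D3(BJ)/def2-SVP, in electronic energy, raises the barrier, counted from the separated molecules, by 1.6 kcal/mol. In the second pair, going from the gas phase to a conductor-like polarizable continuum model of acetonitrile at B3LYP-D3(BJ)/def2-SVP, in electronic energy, raises the barrier, counted from the separated molecules, by 1.7 kcal/mol, while going from the gas phase to the SMD (solvation model based on density) continuum model of acetonitrile at B3LYP-D3(BJ)/def2-SVP, in electronic energy, raises the barrier, counted from the separated molecules, by 1.9 kcal/mol.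

Where does the step lead? The path shows a reaction energy in electronic energy between the minima at the two ends of the path at B3LYP-D3(BJ)/def2-SVP in the gas phase that comes to -37.1 kcal/mol. The calculation also has a reaction energy in electronic energy between the minima at the two ends of the path at ωB97M-V/def2-TZVP//B3LYP-D3(BJ)/def2-SVP in the gas phase that comes to -32.2 kcal/mol. The same step shows a reaction energy in electronic energy between the separate, relaxed molecules of the two sides at ωB97M-V/def2-TZVP//B3LYP-D3(BJ)/def2-SVP in the gas phase that comes to -38.2 kcal/mol. The blind forecast of -29.0 kcal/mol for the reaction energy in electronic energy between the separate, relaxed molecules of the two sides at ωB97M-V/def2-TZVP//B3LYP-D3(BJ)/def2-SVP in the gas phase lies 9.2 kcal/mol over the calculated value.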